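A: On seeing `[CH3:6][CH2:7][N:9](C)[N:4]=O` next to `[CH2:7]=[N:9]C` and `[CH3:6][N:4]=O`, the forecaster thought of a methyl group handed from one atom to another inside a small ring. The forecaster pictured C6, C7, N9 and N4 as the four corners of that ring.

B: Let me read the drawing for myself. The whole step is `C[N:9]([N:4]=O)[CH2:7][CH3:6]>>C[N:9]=[CH2:7].O=[N:4][CH3:6]`. C6-N4 forms, C7-C6 breaks and N9-N4 breaks. That leaves an imine and a nitroso compound as two separate molecules.

A: Yes. The forecaster reasoned that a saturated methyl carbon would bridge two centres poorly in a ring of four. It reasoned also that the carbon-carbon bond to be broken would be strong. The nitrogen-nitrogen bond was thought to carry some double-bond character, and the forecaster expected it to resist cleavage.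

B: And the product side?

A: The forecaster judged that the products would offer no great pull. The barrier was expected to be very high on those grounds.

B: What did it say about the geometry at the saddle point?

A: The forecaster expected the migrating carbon to sit between C7 and N4, and it expected both contacts to be stretched beyond ordinary bonds. It guessed that the carbon-carbon distance would be the longer of the two, since the forecaster held that such bonds are intrinsically longer. The forecaster assumed that the bond orders would change evenly, and it expected a central transition state.

B: Then the geometry before any energy. What does the ring look like?

A: The calculation gives 2.19 Å for C6-N4 and 2.24 Å for C7-C6 and 1.92 Å for N9-N4 at the transition state.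

B: Lengths alone say nothing of how far each bond has changed. Which measure do you use?

A: A word on definitions: the bond orders are of Wiberg's kind, in the IAO basis and the charges are IAO charges, at B3LYP-D3(BJ)/def2-SVP on the data set's geometries. The calculation then gives C6-N4 with a bond order of 0.41 at the transition state, C7-C6 with a bond order of 0.38 and N9-N4 with a bond order of 0.45.

B: And the bond that becomes the imine double bond?

A: The calculation gives C7-N9 with a bond order of 1.43.

B: How do the two breaking bonds compare?

A: By bond order, the bond order of C7-C6 at the transition state, 0.38, is smaller than that of N9-N4, 0.45. As shares of the change, C7-C6 has made 63% of its change in bond order at the transition state, and N9-N4 has made 64% of its change in bond order.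

B: And the forming bond?

A: For that one, C6-N4 has made 39% of its change in bond order. Against the carbon-carbon bond, at the transition state, C7-C6 is further along than C6-N4. So the bond orders change less evenly than the forecaster assumed.

B: Is there one figure for the whole ring?

A: By the calculation, on average the three forming and breaking bonds stand at 55% of their change in bond order at the transition state. It also gives a synchronicity of 0.85 at the transition state.

B: Where does the charge sit on the migrating carbon and on its new partner?

A: The calculation puts -0.47 e on C6 at the transition state and 0.18 e on N4.

B: Now the energies. State the convention.

A: Throughout, energies are given in electronic energy at B3LYP-D3/TZVP in the gas phase, unless something else is named, and a barrier is counted from the reactant as the data set optimised it on its own. The energies are the RGD1 data set's own, at B3LYP-D3/TZVP; the set assigned the saddle point to this reaction with a trained classifier and reports no path followed from it at a DFT level; bond orders and charges are ours, at B3LYP-D3(BJ)/def2-SVP on the data set's geometries.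

B: How high is the saddle point?

A: The calculation gives a barrier of 77.9 kcal/mol in electronic energy at B3LYP-D3/TZVP in the gas phase (above the reactant as the data set optimised it on its own).

B: And the two sides against each other?

A: The calculation gives a reaction energy of 33.4 kcal/mol in electronic energy at B3LYP-D3/TZVP in the gas phase (between the molecules of the two sides, each as the data set optimised it on its own).

B: So what is the way back?

A: For the back reaction the calculation gives a reverse barrier of 44.4 kcal/mol in electronic energy at B3LYP-D3/TZVP in the gas phase (above the separate products, each as the data set optimised it on its own).

B: Take the guesses one by one. The height?

A: On the height, the blind forecast of 67.0 kcal/mol for the barrier in electronic energy at B3LYP-D3/TZVP in the gas phase (above the reactant as the data set optimised it on its own) came out 10.9 kcal/mol too low.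

B: The new bond to nitrogen?

A: On that distance, the blind forecast of 2.05 Å for C6-N4 at the transition state came out 0.14 Å too short, which counts as a hit.

B: The breaking carbon-carbon bond?

A: There, the forecast of 2.15 Å for C7-C6 came out 0.09 Å too short, which counts as a hit.

B: And the position of the saddle point?

A: On position, the blind forecast that the transition state would be central holds: the saddle point is central.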